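`O=[C:8]1N[C:7]1(CO)[OH:4].C=[C:3]=[CH2:1]`

Six atoms make up the ring in which the bonds change at the saddle point, H4, O4, C7, C8, C3 and C1, and you can trace each of them through the reaction as drawn: `O=[C:8]1N[C:7]1(CO)[OH:4].C=[C:3]=[CH2:1]>>C=[C:3]([C:8](=O)N[C:7](CO)=[O:4])[CH3:1]`. In this step, as in every member of its class, a carbon-carbon bond forms, a carbon-hydrogen bond forms, a carbon-carbon bond breaks, a hydrogen-oxygen bond breaks, a carbon-oxygen single bond becomes a double bond and a carbon-carbon double bond becomes a single bond; the members are steps that start from two molecules, all from a public data set and recomputed here. For the class it counts which bonds change and which of them share an atom, nothing else in the molecules; no member has more than 10 non-hydrogen atoms.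

What are you looking at on the left? One molecule, `O=[C:8]1N[C:7]1([OH:4])CO`, is built on a three-membered ring of C7, C8 and a nitrogen that carries a hydrogen. C8 is a carbonyl carbon. And what sits at C7? It is bonded to four non-hydrogen atoms: C8, the ring nitrogen, O4 and the carbon of a hydroxymethyl group. O4 is a hydroxyl oxygen, and H4 is its hydrogen. The partner, `C=[C:3]=[CH2:1]`, is allene, a row of three carbons joined by two double bonds. C3 is its central carbon, and C1 is one of its two methylene ends.

Which bonds break? O4-H4 breaks. C8-C7 breaks as well, and that opens the three-membered ring. Which bonds form? C1-H4 forms, and C8-C3 forms, joining the carbonyl carbon of the ring to the central carbon of allene. And the two bonds that change order? C7-O4 rises to a double bond, and C1-C3 drops to a single bond.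

What is new in the product? It is an open chain in which the nitrogen stands between two carbonyl carbons, C7 and C8. O4 is now a carbonyl oxygen on C7. C8 now bears C3, and C1 is now a methyl carbon that carries the former H4.

One level throughout, B3LYP-D3(BJ)/def2-SVP, gas phase, geometries and harmonic frequencies included; in this class two molecules meet at the saddle point; each barrier is taken from the separated molecules. The zero-point energy is the vibrational energy left at absolute zero; the saddle point's share less the starting point's is added to the electronic barrier. -1.9 kcal/mol: that is the correction of this step, whose barrier is 31.1 kcal/mol in electronic energy and 29.2 kcal/mol with zero-point energy. Counted over 67 of the class's steps, the correction has a median of -2.2 kcal/mol; the middle four fifths reach from -3.3 kcal/mol to -1.3 kcal/mol; the step told here lies inside that range. On a further step of the class take 2.2 kcal/mol off the electronic barrier and keep a margin of 1.1 kcal/mol: that held in at least four of five counted steps. 31.1 kcal/mol less 2.2 kcal/mol leaves 28.9 kcal/mol; computed: 29.2 kcal/mol; the gap, 0.3 kcal/mol, lies inside the margin. This step's electronic barrier is better taken from ωB97M-V/def2-TZVP, which on the same geometries gives 41.8 kcal/mol.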